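The forecaster could see the structures, the bonds that change, the level and the medium. It could see no number of the calculation: no energy, no length, no bond order. I begin where it began, with the drawing.

Here is the step: `Clc1ccc([C:5]2=[CH:7][CH:8]=[CH:3][C@H:2]2[SiH3:6])cc1>>Clc1ccc([C:5]2=[CH:2][C@H:3]([SiH3:6])[CH:8]=[CH:7]2)cc1`.

The step drawn here, read from left to right, is a [1,5]-sigmatropic shift of a silyl group around a cyclopentadiene ring.

I read the left side. The ring has five carbons. One of them carries the chlorophenyl group, and that carbon is C5. Its neighbour C2 is the saturated carbon, and it bears the silyl group through Si6. C2 also joins C3. C3-C8 and C7-C5 are the two double bonds as drawn. C8-C7 is drawn single.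

Now the right side. Si6 sits on C3. The aryl group stays on C5. I commit to the list. Si6-C2 breaks. Si6-C3 forms. C2-C5 rises to a double bond, and so does C8-C7. C3-C8 drops to a single bond, and so does C7-C5. That makes one bond made, one bond lost and four ring bonds that change order.

What did the forecaster make of this? The forecaster reasoned that silicon was large, with diffuse and polarizable bonding orbitals. It reasoned that the silicon-carbon bond was long and weak next to a carbon-hydrogen bond. The forecaster expected the bridging geometry to come with little distortion of the ring. The forecaster concluded that the barrier would be low. The forecaster expected a central transition state from the nearly symmetric exchange of one silicon-carbon bond for another. It expected both partial bonds to be stretched and nearly equal, with the forming bond marginally the longer.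

Now the calculation, one question at a time. What does the path look like? The path runs in one stage. The saddle point carries a single imaginary frequency of 358i cm-1.

Next the geometry, and I take the leaving bond. The reactant holds Si6-C2 at 1.92 Å at the reactant end of the path. The saddle point holds Si6-C2 at 2.16 Å at the transition state. The forecast of 2.25 Å for Si6-C2 was 0.09 Å too long, which counts as a hit.

I turn to the arriving bond. The product holds Si6-C3 at 1.92 Å at the product end of the path. The saddle point has Si6-C3 at 2.14 Å at the transition state. The forecast of 2.30 Å for Si6-C3 was 0.16 Å too long. Si6-C3 at the transition state, 2.14 Å, and Si6-C2, 2.16 Å, are about the same.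

Next come charges and bond orders. Bond orders are Wiberg bond orders in the IAO basis and charges are IAO charges, at B3LYP-D3(BJ)/def2-SVP. Si6 has a charge of 0.65 e on Si6 at the reactant end of the path and a charge of 0.68 e on Si6 at the transition state. C2 has a charge of -0.35 e on C2 at the reactant end of the path and a charge of -0.25 e on C2 at the transition state. C3 has a charge of -0.16 e on C3 at the reactant end of the path and a charge of -0.25 e on C3 at the transition state.

Now the bonds at the saddle point. The two bonds to silicon show a bond order of 0.45 for Si6-C3 and a bond order of 0.42 for Si6-C2. In the ring I find a bond order of 1.31 for C2-C5 and a bond order of 1.48 for C8-C7. Beside them stand a bond order of 1.32 for C3-C8 and a bond order of 1.37 for C7-C5.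

How far has each silicon bond come? Si6-C3 stands at 52% of its change in bond order. Si6-C2 stands at 51% of its change in bond order. The imaginary mode gets its own look. Of the stretching of the two forming and breaking bonds in the imaginary mode, Si6-C3 makes up 50%. The blind forecast that the transition state would be central holds: the saddle point is central.

Now the energies. What follows is electronic energy at ωB97M-V/def2-TZVP on geometries from B3LYP-D3(BJ)/def2-SVP in the gas phase wherever nothing else is named, with each barrier counted from the minimum at the reactant end of the path. I take the two ends of the path to begin with. The calculation has a reaction energy in electronic energy between the minima at the two ends of the path at ωB97M-V/def2-TZVP//B3LYP-D3(BJ)/def2-SVP in the gas phase that comes to 0.7 kcal/mol.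

Does a continuum medium move the barrier? Going from the gas phase to the SMD (solvation model based on density) continuum model of acetonitrile at B3LYP-D3(BJ)/def2-SVP, in electronic energy, moves the barrier, counted from the reactant at its lowest located minimum, by 0.3 kcal/mol, which counts as about the same. Going from the gas phase to the SMD (solvation model based on density) continuum model of toluene at B3LYP-D3(BJ)/def2-SVP, in electronic energy, moves the barrier, counted from the reactant at its lowest located minimum, by 0.2 kcal/mol, which counts as about the same.

That leaves the climb itself. On the geometries optimised at B3LYP-D3(BJ)/def2-SVP, the saddle point's and those of the minima on both sides, the barrier in electronic energy above the minimum at the reactant end of the path in the gas phase comes to 14.7 kcal/mol at B3LYP-D3(BJ)/def2-SVP, 14.2 kcal/mol at B3LYP/6-31G(d), 14.3 kcal/mol at B3LYP-D3(BJ)/def2-TZVP, 14.3 kcal/mol at ωB97X-D/6-311+G(d,p) and 12.6 kcal/mol at ωB97M-V/def2-TZVP. The blind forecast of 14.5 kcal/mol for the barrier in electronic energy above the minimum at the reactant end of the path at ωB97M-V/def2-TZVP//B3LYP-D3(BJ)/def2-SVP in the gas phase was 1.9 kcal/mol too high, which counts as a hit.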